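`[cH:8]1[cH:1][n:11][n:6][cH:10][n:4]1.C1CC1[CH:3]=[CH2:5]>>C1CC1[C@H:3]1[C@H:10]2[N:6]=[N:11][C@H:1]([CH:8]=[N:4]2)[CH2:5]1`

`[cH:8]1[cH:1][n:11][n:6][cH:10][n:4]1.[CH2:5]=[CH2:3]>>[CH:8]1=[N:4][C@@H:10]2[N:6]=[N:11][C@H:1]1[CH2:5][CH2:3]2`

One class holds both reactions shown: taken from left to right as drawn, either one is a Diels-Alder reaction of an azine with an alkene or allene.

Common to both reactions is the six-membered ring on the left-hand side, with three carbons and three nitrogens in the sequence C8, C1, N11, N6, C10, N4. Each left-hand side pairs that ring with an alkene whose double bond lies between C3 and C5: ethene in the hydrogen member, a cyclopropyl-bearing alkene in the cyclopropyl member. Each right-hand side is a single bicyclic molecule in which C1 and C10 are the bridgeheads, linked by three bridges of two atoms each: N11 and N6, C8 and N4, C5 and C3. Two bonds form, C1-C5 and C10-C3, and no bond breaks. C5-C3 drops to a single bond. Within the atoms of the original ring, C1-N11, N6-C10, C8-C1 and C10-N4 each drop to a single bond, while N11-N6 and C8-N4 each rise to a double bond. The one group that is changed sits on C3: a cyclopropyl group in the cyclopropyl member, a hydrogen in the hydrogen member. C3 is itself an atom whose bonds change, so on the left-hand side the group stands directly on a reacting alkene carbon. On the right-hand side it stands on that same atom, where C3 is bonded to C10 and C5.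

The four numbers rest on the structures optimised at B3LYP-D3(BJ)/def2-SVP; the reaction energies compared are electronic ones, for the gas phase; lower means more negative or less positive, and a lower member is named only where the two differ by more than 1.0 kcal/mol; either member's reaction energy is a difference between the separate, relaxed molecules of the two sides: right-hand side less left-hand side.

For the reaction energy at M06-2X/def2-TZVP the calculation returns -16.5 kcal/mol for the cyclopropyl member and -19.3 kcal/mol for the hydrogen member: the hydrogen member is lower in reaction energy by 2.8 kcal/mol.

At ωB97M-V/def2-TZVP the reaction energy of the cyclopropyl member is -19.3 kcal/mol and that of the hydrogen member -21.1 kcal/mol: a difference of 1.8 kcal/mol, and the hydrogen member lies lower.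

The difference, the hydrogen member's reaction energy less the cyclopropyl member's, is what a formal exchange would cost or give: the hydrogen member's reaction forwards together with the cyclopropyl member's backwards.

On going from M06-2X/def2-TZVP to ωB97M-V/def2-TZVP the reaction energy of the cyclopropyl member shifts by -2.8 kcal/mol, the one of the hydrogen member by -1.8 kcal/mol; that takes the difference from -2.8 kcal/mol to -1.8 kcal/mol: a change of 1.0 kcal/mol.

From 277 reactions of this class 319 pairs were formed and counted: a reaction energy shifts by 2.9 kcal/mol in the median, a difference by 0.3 kcal/mol (sizes only); eight in ten differences change by 0.7 kcal/mol at most; a lower member is named at M06-2X/def2-TZVP in 234 pairs; at ωB97M-V/def2-TZVP that member stays lower in 206, gives way in none, and the call is too close in 28; this pair was itself counted for the class.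

Looking ahead to the next pair of this class, the difference at M06-2X/def2-TZVP serves as the estimate at ωB97M-V/def2-TZVP, to within 0.7 kcal/mol eight times out of ten; in 206 of the 234 ranked pairs the lower member stays the same; one reaction energy alone shifts by 2.9 kcal/mol in the median, at least double the 0.3 kcal/mol of a difference; the 0.7 kcal/mol reflects how the differences scatter, not how accurate either level is.

In this pair the difference changes by 1.0 kcal/mol, outside the rule's 0.7 kcal/mol; the hydrogen member stays the lower member, at M06-2X/def2-TZVP and at ωB97M-V/def2-TZVP.

How often such an estimate holds was counted on some computed cases of the class; for further cases it may hold less often.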